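`O=c1o[cH:7][cH:1][cH:5][cH:6]1.C1CC1[CH:3]=[CH2:8]>>O=C1O[C@@H:7]2[CH:1]=[CH:5][C@H:6]1[C@@H:3](C1CC1)[CH2:8]2`

`O=c1o[cH:7][cH:1][cH:5][cH:6]1.NC(=O)[CH:3]=[CH2:8]>>NC(=O)[C@@H:3]1[C@H:6]2C(=O)O[C@H:7]([CH:1]=[CH:5]2)[CH2:8]1`

As drawn, from left to right, either reaction is a Diels-Alder reaction of a 2-pyrone with an alkene.

In the cyclopropyl member and the carbamoyl member alike, the diene partner is the same molecule, `O=c1[cH:6][cH:5][cH:1][cH:7]o1`: a six-membered ring of a carbonyl carbon, a ring oxygen and the four carbons C6, C5, C1 and C7, with C6 bonded to the carbonyl carbon and C7 bonded to the ring oxygen. The alkene partner in each has the double bond C3-C8, with C8 a methylene end. Two bonds form, C6-C3 and C7-C8, and no bond breaks as drawn. C6-C5 and C1-C7 each drop to a single bond, C3-C8 drops to a single bond, and C5-C1 rises to a double bond. The one changed group sits on C3, an atom that gains a bond. In the cyclopropyl member it is a three-membered carbon ring joined to C3 through one ring carbon; in the carbamoyl member it is a carbamoyl group joined to C3 through its carbonyl carbon. Each product is a bridged bicyclic lactone with the group on C3: three two-atom bridges link C6 and C7, namely C5-C1, C3-C8, and the lactone carbonyl carbon with the ring oxygen.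

Which barrier is the lower is said only for gaps over 1.0 kcal/mol; the geometries come from the gas phase for both media; both members' barriers are counted from the separated molecules; electronic energy and the level B3LYP-D3(BJ)/def2-SVP apply to every barrier here.

In the gas phase, the cyclopropyl member has a barrier of 16.4 kcal/mol and the carbamoyl member one of 11.0 kcal/mol, a gap of 5.4 kcal/mol with the carbamoyl member as the lower.

In a conductor-like polarizable continuum model of acetonitrile the barrier is 16.5 kcal/mol for the cyclopropyl member and 12.7 kcal/mol for the carbamoyl member, a gap of 3.8 kcal/mol with the carbamoyl member as the lower.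

Between the gas phase and the conductor-like model of acetonitrile the two barriers move by +0.1 kcal/mol (the cyclopropyl member) and +1.7 kcal/mol (the carbamoyl member); the gap between the two, counted as the carbamoyl member's barrier less the cyclopropyl member's, changes from -5.4 kcal/mol to -3.8 kcal/mol, by 1.6 kcal/mol.

With 178 pairs of 125 reactions of this class counted, 0.6 kcal/mol is the median size of a barrier's move and 0.7 kcal/mol that of a gap's; eight of ten gaps move by 1.2 kcal/mol or less; among the 128 pairs with a called gap in the gas phase the order is the same in the conductor-like model of acetonitrile for 111, the other way round for none and too close to call for 17; this pair is one of those counted.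

When a further pair of the class is taken up, carry the gap over from the gas phase to the conductor-like model of acetonitrile unchanged and allow 1.2 kcal/mol, which covers eight cases of ten; the barriers themselves move no further in this class: 0.6 kcal/mol in the median against 0.7 kcal/mol; how true the continuum model is lies outside these numbers.

Here the gap moves by 1.6 kcal/mol, which is beyond the allowance of 1.2 kcal/mol; and the order stands: the lower barrier is the carbamoyl member's in the gas phase and in the conductor-like model of acetonitrile.

How often such an estimate holds was counted on some computed cases of the class; for further cases it may hold less often.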